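`N#Cc1ccc([C@H:4]([CH3:3])[O:2][CH:6]=[O:1])cc1`

Three groups and a hydrogen sit on the reacting carbon C4 of the ester in `N#Cc1ccc([C@H:4]([CH3:3])[O:2][CH:6]=[O:1])cc1>>N#Cc1ccc([CH:4]=[CH2:3])cc1.[O:2]=[CH:6][OH:1]`: a para-cyanophenyl ring, the methyl carbon C3 and the oxygen O2 of a formate group. C4 is a stereocentre, drawn with one defined configuration. Next to it, C3 carries three hydrogens, and H3 is the one among them that moves. Beyond O2 stands C6, a formyl carbon that bears one hydrogen and is doubly bonded to O1. The cyano group stands para to C4 on the benzene ring, and no bond of that group changes. The step drawn here, read from left to right, is an ester pyrolysis (syn elimination of an acid from a carboxylic or carbonic ester). One molecule gives two. The hydrogen H3 passes from C3 to the carbonyl oxygen O1: H3-C3 breaks and H3-O1 forms. C4-O2 breaks, and this detaches the formate unit from the carbon skeleton. C3-C4 rises to a double bond. O2-C6 rises to a double bond, and C6-O1 drops to a single bond. At the saddle point the reacting atoms form a ring of six atoms, running H3, C3, C4, O2, C6 and O1 and closing back at H3. New in the alkene is the vinyl group: C3 is now a terminal methylene, C4 bears the aryl ring and one hydrogen, and the stereocentre is gone. The second product is formic acid, with O2 as its carbonyl oxygen and O1 as its hydroxyl oxygen bearing H3. On geometries from B3LYP-D3(BJ)/def2-SVP throughout: electronic energies in the gas phase, with barriers from the reactant at its lowest located minimum. 44.3 kcal/mol at B3LYP-D3(BJ)/def2-SVP, 50.7 kcal/mol at ωB97M-V/def2-TZVP: this step's barrier moves by +6.4 kcal/mol between the two. Eight of ten of the 151 steps of its class computed alike show a move between +3.5 kcal/mol and +6.4 kcal/mol, with a median of +4.6 kcal/mol: this step lies at the upper edge of that span. A next step of this class computed alike: its barrier at B3LYP-D3(BJ)/def2-SVP plus the class's median, give or take 1.8 kcal/mol, is what to expect at ωB97M-V/def2-TZVP: it held in eight of ten or more of these steps. For this step the sum is 48.9 kcal/mol and the barrier at ωB97M-V/def2-TZVP 50.7 kcal/mol: 1.8 kcal/mol apart, within the allowance; without the median added the miss is 6.4 kcal/mol; this step is itself among the 151 steps counted.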